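`O=[N+]([O-])c1cccc(/[N:5]=[CH:9]/[O:1][c:8]2ccccc2)c1>>O=[N+]([O-])c1cccc([N:5]([CH:9]=[O:1])[c:8]2ccccc2)c1`

`Fc1ccccc1/[N:5]=[CH:9]/[O:1][c:8]1ccccc1>>Fc1ccccc1[N:5]([CH:9]=[O:1])[c:8]1ccccc1`

Read from left to right, both reactions drawn here are of one class: each is a Chapman rearrangement.

In the 3-nitrophenyl member and the 2-fluorophenyl member alike, the reacting atoms form the same chain. C8 belongs to an unsubstituted phenyl ring and is bonded to O1; O1 is bonded to C9; and C9, which carries one hydrogen, is joined to N5 by a double bond. Each reactant is therefore a phenyl formimidate with an aryl ring on its nitrogen. In both reactions the phenyl ring passes from oxygen to nitrogen: C8-N5 forms and C8-O1 breaks. As drawn, O1-C9 rises to a double bond and C9-N5 drops to a single bond.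

The one group that is changed is the aryl ring on N5, an atom that gains a bond in the reaction. This ring is attached directly to N5 through one of its carbons. In the 3-nitrophenyl member, the nitro group sits at the meta position of that ring, with one ring carbon between its own carbon and the carbon bonded to N5. In the 2-fluorophenyl member, the fluorine sits at the ortho position, on the ring carbon next to the one bonded to N5. Each product is a formamide: N5 carries the formyl carbon C9, now double-bonded to O1, the unsubstituted phenyl ring through C8, and the substituted aryl ring.

Either member's barrier starts from the reactant at its lowest located minimum; both media use one set of geometries, optimised in the gas phase; gaps of 1.0 kcal/mol or less are left uncalled; the barriers are given in electronic energy, all of them at B3LYP-D3(BJ)/def2-SVP.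

For the 3-nitrophenyl member the barrier in the gas phase is 45.1 kcal/mol, for the 2-fluorophenyl member it is 43.1 kcal/mol; between the two lies a gap of 2.0 kcal/mol, the 2-fluorophenyl member being the lower.

In a conductor-like polarizable continuum model of toluene, the 3-nitrophenyl member has a barrier of 44.4 kcal/mol and the 2-fluorophenyl member one of 42.7 kcal/mol; the 2-fluorophenyl member's is the lower by 1.7 kcal/mol.

Between the gas phase and the conductor-like model of toluene the two barriers move by -0.7 kcal/mol (the 3-nitrophenyl member) and -0.4 kcal/mol (the 2-fluorophenyl member); with its sign, as the 2-fluorophenyl member's barrier less the 3-nitrophenyl member's, the gap reads -2.0 kcal/mol and then -1.7 kcal/mol: a move of 0.3 kcal/mol.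

Taking the counted pairs of the class together, 178 pairs of 132 reactions, the median size of a barrier's move is 1.1 kcal/mol, that of a gap's move 0.4 kcal/mol; 0.8 kcal/mol or less is the move of eight gaps in ten; 99 of the pairs have a gap that is called in the gas phase: in the conductor-like model of toluene the order is kept in 85 of these, turned round in none and too close to call in 14; the count takes in this pair too.

When a further pair of the class is taken up, what the gap is in the gas phase serves as the estimate in the conductor-like model of toluene, and eight of ten stay within 0.8 kcal/mol of that; a single barrier is another matter: its median move, 1.1 kcal/mol, is at least twice the gap's, 0.4 kcal/mol; how true the continuum model is lies outside these numbers.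

Here the gap moves by 0.3 kcal/mol, which is within the allowance of 0.8 kcal/mol; the order of the two holds, with the 2-fluorophenyl member the lower in the gas phase as in the conductor-like model of toluene.

How often such an estimate holds was counted on some computed cases of the class; for further cases it may hold less often.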